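In the reactant `C[C:3](CC#N)([CH3:1])[N+:7](=[O:9])[O-:2]`, C3 carries four groups: the nitro group through N7, the methyl carbon C1, a second methyl group and a cyanomethyl arm. H1 is bonded to C1, next to C3. O2, the oxygen with the formal negative charge, is bonded to N7, which bears the formal positive charge. The cyano group stands on the methylene carbon attached to C3, outside the set of reacting atoms.

The reaction as drawn is `C[C:3](CC#N)([CH3:1])[N+:7](=[O:9])[O-:2]>>C[C:3](CC#N)=[CH2:1].[N:7](=[O:9])[OH:2]`. H1-O2 forms, H1-C1 breaks and C3-N7 breaks, and C1-C3 rises to a double bond. The step drawn here, read from left to right, is a five-centre loss of nitrous acid from a nitroalkane.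

Two questions stay open in the drawing. How high does the saddle point of this step stand above the reactant, and what does the reaction energy come to? And how far do these two numbers differ from one level to the next, once the structures are held fixed?

The saddle point and the minima on both sides were optimised at B3LYP-D3(BJ)/def2-SVP, and every other level discussed here is a single point on those geometries. The level is B3LYP-D3(BJ)/def2-SVP in the gas phase, the energies are given in electronic energy and a barrier is counted from the reactant at its lowest located minimum, unless something else is named. For the step itself, the calculation finds a barrier that comes to 44.3 kcal/mol above the reactant at its lowest located minimum, in electronic energy at B3LYP-D3(BJ)/def2-SVP in the gas phase. Between the two sides stands a 27.2 kcal/mol reaction energy between the separate, relaxed molecules of the two sides, in electronic energy at B3LYP-D3(BJ)/def2-SVP in the gas phase.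

The first single point keeps the basis set of the optimisation: B3LYP/def2-SVP. For the saddle point it yields a barrier that comes to 43.8 kcal/mol above the reactant at its lowest located minimum, in electronic energy at B3LYP/def2-SVP//B3LYP-D3(BJ)/def2-SVP in the gas phase. The two sides are separated by a 22.0 kcal/mol reaction energy between the separate, relaxed molecules of the two sides, in electronic energy at B3LYP/def2-SVP//B3LYP-D3(BJ)/def2-SVP in the gas phase. Going from B3LYP-D3(BJ)/def2-SVP to B3LYP/def2-SVP//B3LYP-D3(BJ)/def2-SVP, in electronic energy in the gas phase, moves the barrier, counted from the reactant at its lowest located minimum, by 0.5 kcal/mol: the two values count as about the same.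

The same basis set returns with ωB97X-D/def2-SVP. This single point brings a barrier that comes to 49.3 kcal/mol above the reactant at its lowest located minimum, in electronic energy at ωB97X-D/def2-SVP//B3LYP-D3(BJ)/def2-SVP in the gas phase. For the two sides it brings a 29.4 kcal/mol reaction energy between the separate, relaxed molecules of the two sides, in electronic energy at ωB97X-D/def2-SVP//B3LYP-D3(BJ)/def2-SVP in the gas phase. Going from B3LYP-D3(BJ)/def2-SVP to ωB97X-D/def2-SVP//B3LYP-D3(BJ)/def2-SVP, in electronic energy in the gas phase, raises the barrier, counted from the reactant at its lowest located minimum, by 5.0 kcal/mol.

Another basis set enters with M06-2X/6-31G(d). The saddle point now carries a barrier that comes to 52.5 kcal/mol above the reactant at its lowest located minimum, in electronic energy at M06-2X/6-31G(d)//B3LYP-D3(BJ)/def2-SVP in the gas phase. The step as a whole carries a 28.4 kcal/mol reaction energy between the separate, relaxed molecules of the two sides, in electronic energy at M06-2X/6-31G(d)//B3LYP-D3(BJ)/def2-SVP in the gas phase. Going from B3LYP-D3(BJ)/def2-SVP to M06-2X/6-31G(d)//B3LYP-D3(BJ)/def2-SVP, in electronic energy in the gas phase, raises the barrier, counted from the reactant at its lowest located minimum, by 8.2 kcal/mol.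

The remaining two levels share a basis set of their own, and PBE0-D3(BJ)/def2-TZVP comes up for discussion ahead of ωB97M-V/def2-TZVP. The former assigns the step a barrier that comes to 45.5 kcal/mol above the reactant at its lowest located minimum, in electronic energy at PBE0-D3(BJ)/def2-TZVP//B3LYP-D3(BJ)/def2-SVP in the gas phase. Its figure for the two sides is a 26.3 kcal/mol reaction energy between the separate, relaxed molecules of the two sides, in electronic energy at PBE0-D3(BJ)/def2-TZVP//B3LYP-D3(BJ)/def2-SVP in the gas phase. Going from B3LYP-D3(BJ)/def2-SVP to PBE0-D3(BJ)/def2-TZVP//B3LYP-D3(BJ)/def2-SVP, in electronic energy in the gas phase, raises the barrier, counted from the reactant at its lowest located minimum, by 1.2 kcal/mol.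

The final single point assigns the step a barrier that comes to 47.2 kcal/mol above the reactant at its lowest located minimum, in electronic energy at ωB97M-V/def2-TZVP//B3LYP-D3(BJ)/def2-SVP in the gas phase. For the two sides, its figure is a 21.7 kcal/mol reaction energy between the separate, relaxed molecules of the two sides, in electronic energy at ωB97M-V/def2-TZVP//B3LYP-D3(BJ)/def2-SVP in the gas phase. Going from B3LYP-D3(BJ)/def2-SVP to ωB97M-V/def2-TZVP//B3LYP-D3(BJ)/def2-SVP, in electronic energy in the gas phase, raises the barrier, counted from the reactant at its lowest located minimum, by 2.9 kcal/mol.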